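We start at the board with `C=[C:9]=[CH2:10]` next to `N=[C:4]=[O:1]`, the starting structures of the first reaction. Below them go `NC(N)[C:7]1([NH2:6])C[CH2:8]1` and `[CH2:2]=[CH2:12]`, the starting structures of the second reaction.

Let us take the upper row. The hydrocarbon is allene: three carbons joined by two double bonds that share the middle carbon, C9. C10 is one methylene end, and the other methylene end carries no label. Its partner is isocyanic acid, whose central carbon, C4, has a double bond to O1 on one side and a double bond to a nitrogen bearing a hydrogen on the other. Now we draw the product of the upper row, `[H]/N=[C:4]1/[O:1][C:9](=C)[CH2:10]1`. We walk round its ring from C4 to O1, on to C9, on to C10 and back to C4. That makes a ring of four atoms, three carbons and one oxygen. What has changed? C10-C4 forms, and C9-O1 forms. C10-C9 drops to a single bond, and C4-O1 drops to a single bond. The central carbon of the allene has taken the oxygen, and its labelled methylene end has taken the central carbon of the partner. Two groups stay outside the new ring: a methylene held by a double bond on C9, and the nitrogen with its hydrogen, held by a double bond on C4. Every pair of atoms bonded at the start is still bonded at the end, and every hydrogen stays on the atom that carried it. At the saddle point the reacting atoms form a ring of four atoms: O1, C4, C10 and C9.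

Now the lower row. The larger drawing is a cyclopropane, with C7, C8 and an unlabelled methylene in its ring. C7 carries an amino group, made of N6 and its hydrogens, among them H6, and it also carries a diaminomethyl group. C8 is a plain ring methylene. Its partner is ethylene, with C2 and C12 joined by a double bond. The product goes up next, `[H]/[N:6]=[C:7](\C[CH2:8][CH2:12][CH3:2])C(N)N`. The ring has gone. C7 now holds N6 by a double bond, keeps the diaminomethyl group, and carries an open chain of four carbons: the unlabelled methylene, then C8, C12 and C2, with H6 on that far end. Reading the changes off, C8-C7 breaks, and that opens the ring. C8-C12 forms. N6-H6 breaks and C2-H6 forms, which carries H6 from the nitrogen to the end of the chain. C7-N6 rises to a double bond, and C12-C2 drops to a single bond. At the saddle point the reacting atoms form a ring of six atoms: H6, N6, C7, C8, C12 and C2.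

Where do the two rows meet? Each forms one new carbon-carbon bond, and each takes a carbon-carbon double bond down to a single bond. Each ends with a carbon-nitrogen double bond that has a hydrogen on its nitrogen: the first reaction carries that group through from isocyanic acid, and the second reaction builds it from an amino group. The drawings part in plenty of places as well. The first reaction closes a ring and the second reaction opens one. Oxygen appears in the first reaction and in neither molecule of the second reaction.

Read across the board, in the second reaction a hydrogen is among the atoms whose bonds form or break, in the first reaction none is; both start from two molecules and end as one; the two are paired because their electronic barriers lie within 5.0 kcal/mol, their heavy atoms within three, they share no molecule and are not of one class.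

Back in the drawings, we mark where the hydrogens sit. In the first reaction they stand on the methylene ends of the allene and on the nitrogen of isocyanic acid. In the second reaction they stand on the three nitrogens, on the diaminomethyl carbon, on the ring methylenes and on the ethylene carbons.

Each barrier is counted from the separated molecules; all stand at ωB97M-V/def2-TZVP on geometries from B3LYP-D3(BJ)/def2-SVP in the gas phase. Zero-point and thermal terms come from a frequency calculation at B3LYP-D3(BJ)/def2-SVP, at 298.15 K.

From electronic energy to free energy, the first reaction's barrier in kcal/mol reads 52.7 (electronic energy), 53.9 (zero-point energy added), 52.8 (enthalpy), 63.7 (free energy, harmonic, 1 atm), 62.1 (free energy, low modes after Grimme, 1 M).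

The second reaction's barrier in kcal/mol: electronic energy 55.6; with zero-point energy 54.2; enthalpy 53.3; free energy (harmonic, 1 atm) 65.2; free energy (low modes after Grimme, 1 M) 63.5.

From 1 atm to 1 M both free-energy barriers fall by 1.9 kcal/mol at 298.15 K (RT ln 24.46): in each reaction two molecules become one saddle point. Apart from the standard state, the last step moves the first reaction's barrier by about +0.3 and the second's by about +0.1 kcal/mol: the low modes' treatment after Grimme.

In electronic energy the second reaction's barrier is the higher by 2.9 kcal/mol, in free energy (low modes after Grimme, 1 M) by 1.4 kcal/mol: the gap has shrunk by 1.5 kcal/mol. Zero-point energy changes the first reaction's barrier less the second's by +2.6, the step to enthalpy by -0.2, the step to free energy by -1.0 and the last step by +0.1 kcal/mol; a plus raises the first reaction's barrier against the second's. Of the four steps zero-point energy moves the gap most; that step leads in 57 of every 100 pairs of this kind (a hydrogen at the changing bonds in one reaction alone; both from two molecules to one) chosen as this one is, computed alike, in which one step leads at all; zero-point energy and the step to free energy pull against each other. With zero-point energy the second reaction's barrier changes by -1.4 and the first reaction's by +1.2 kcal/mol: the lower step is the second reaction's.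

On the board, N6-H6 sits in the amino group on C7, the ring carbon of the cyclopropane that carries the diaminomethyl group, and in the second reaction N6-H6 breaks. Counted off the drawings, the first reaction has five bonds to hydrogen at its start and the second fifteen. The first reaction has five modes above 2,500 cm-1 in the two separate molecules and five at the saddle point; the second has fifteen and fourteen; in both the first count equals the number of bonds to hydrogen atoms; N6-H6, the one bond to hydrogen that breaks in the second reaction, stands beside one such mode that is missing at its saddle point; the first reaction has no bond to hydrogen that breaks and keeps every such mode. The modes above 2,500 cm-1 move the first reaction's barrier by -0.1 and the second's by -5.2 kcal/mol: the second reaction's part is the lower; all other modes together move the first's by +1.3 and the second's by +3.8 kcal/mol. The zero-point step is the lower where a hydrogen is among the atoms whose bonds form or break, as in 67 of 100 pairs of this kind; here every pair of the kind is counted, whichever step leads, and only the two zero-point steps are compared. The modes above 2,500 cm-1 are the stretches of the bonds to hydrogen; in the second reaction the hydrogen whose bond breaks has no such stretch at the saddle point, and that stretch's zero-point energy comes off the barrier; the modes above 2,500 cm-1 put 5.1 kcal/mol between the two zero-point steps, and all other modes together close 2.5 kcal/mol of that gap again.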